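Put yourself in the forecaster's seat. You can see the structures, the bonds that change, the level and the medium. You cannot see a single computed number. Here is the reaction as drawn: `C[C:3]#[N+:7][CH2-:4].N#CC[C:6]1=[CH:5]CCCC1>>C[C:3]1=[N:7][CH2:4][C@:6]2(CC#N)CCCC[C@H:5]12`. The step drawn here, read from left to right, is a 1,3-dipolar cycloaddition of a nitrile ylide to an alkene. Partner A is `[CH2-:4][N+:7]#[C:3]C`, which bears C3, C4 and N7, and partner B is `N#CC[C:6]1=[CH:5]CCCC1`, which bears C5 and C6.

What can you read off the drawing? In partner A, N7 stands between two carbons. C3 carries a methyl group, and C4 is a methylene end with a formal negative charge. Partner B is a six-membered ring with one double bond. That double bond is C5-C6. C6 carries a cyanomethyl group, and C5 carries a hydrogen. Which bonds must form? C3-C5 and C4-C6 form, C3-N7 drops from a triple to a double bond, and C5-C6 drops to a single bond. The product holds a new five-membered ring fused to the six-membered one.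

So how would the forecaster get from this drawing to a barrier? The forecaster reasoned that partner A should be a high-energy dipole with a low intrinsic barrier. The forecaster argued that a methylene would insulate the cyano group from the double bond, and that partner B would therefore have no activation. The forecaster judged that the fully substituted C6 would tax the approach, and that bringing two molecules into one ordered transition state would carry an entropic cost. The forecaster inferred a figure for the free-energy barrier from these costs.

And the lengths? The forecaster expected C3 to reach the methine carbon C5 with ease and to come in first. The forecaster reasoned that C4-C6 would trail because it would have to build a quaternary centre beside the cyanomethyl group. C3-C5 was thus expected to be the shorter of the two forming bonds. Where on the path should the transition state lie? The forecaster reasoned that a strongly exergonic step should have an early transition state, with both forming bonds still long.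

Now to the calculation. Energies are given in free energy (harmonic, 1 atm) at ωB97M-V/def2-TZVP//B3LYP-D3(BJ)/def2-SVP in the gas phase and a barrier is counted from the separated molecules, unless something else is named. Start with the overall balance of the step, a reaction energy of -56.2 kcal/mol at ωB97M-V/def2-TZVP//B3LYP-D3(BJ)/def2-SVP in the gas phase, in free energy (harmonic, 1 atm), between the separate, relaxed molecules of the two sides. Which pair of frontier orbitals lies closer? The gap from the HOMO of partner A to the LUMO of partner B at B3LYP-D3(BJ)/def2-SVP, 5.5 eV, is smaller than the gap from the HOMO of partner B to the LUMO of partner A at B3LYP-D3(BJ)/def2-SVP, 6.7 eV.

How high is the climb? The calculation gives a barrier of 22.3 kcal/mol at ωB97M-V/def2-TZVP//B3LYP-D3(BJ)/def2-SVP in the gas phase, in free energy (harmonic, 1 atm), above the separated molecules. The blind forecast of 20.0 kcal/mol for the barrier in free energy (harmonic, 1 atm) above the separated molecules at ωB97M-V/def2-TZVP//B3LYP-D3(BJ)/def2-SVP in the gas phase was 2.3 kcal/mol too low.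

What does the path look like on its way up? The path has a single stage, and along the path C3-C5 and C4-C6 change together. Now look at the saddle point itself. The optimised structure has C3-C5 at 2.35 Å at the transition state. The forecast of 2.20 Å for C3-C5 was 0.15 Å too short, which counts as a hit. Its companion bond appears with C4-C6 at 2.51 Å. The forecast of 2.55 Å for C4-C6 was 0.04 Å too long, which counts as a hit. For comparison, the finished ring has C3-C5 at 1.53 Å at the product end of the path and C4-C6 at 1.55 Å.

Next you want to know about the electrons. The charges are IAO charges and the bond orders are of Wiberg's kind, in the IAO basis, at B3LYP-D3(BJ)/def2-SVP. How much charge has moved between the partners? Partner A has given up 0.13 e of charge at the transition state, and partner B has taken up 0.13 e of charge at the transition state. Now follow two atoms of partner A. The path opens with -0.04 e on C3 at the reactant end of the path and reaches 0.09 e on C3 at the transition state. The same two points give -0.31 e on C4 at the reactant end of the path and -0.28 e on C4 at the transition state.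

What do the bonds look like at that point? Two further bonds belong in the account: C5-C6 with a bond order of 1.60, and C4-N7 with a bond order of 1.40. The forming pair appears with C3-C5 with a bond order of 0.26 and C4-C6 with a bond order of 0.24. C3-C5 has made 26% of its change in bond order, and C4-C6 has made 24% of its change in bond order. On average the two forming bonds stand at 25% of their change in bond order. And where does that place the saddle point on the path? The blind forecast that the transition state would be early holds: this is an early transition state.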